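`c1c(c(=O)oc2c(cccc12)OC)C(NC[C:3]([O-:7])=O)=O.c1cc(ccc1F)[CH2:2][Br:9]`

At the transition state of this step, how far have O7-C2 and C2-Br9 each changed, and what is the barrier?

The reaction as drawn is `c1c(c(=O)oc2c(cccc12)OC)C(NC[C:3]([O-:7])=O)=O.c1cc(ccc1F)[CH2:2][Br:9]>>c1c(ccc(F)c1)[CH2:2][O:7][C:3](CNC(=O)c1c(=O)oc2c(OC)cccc2c1)=O.[Br-:9]`.

The change drawn is a displacement of halide from an alkyl halide by a carboxylate.

Which groups sit on the reacting atoms? In the substrate, O7 carries the formal negative charge and is bonded to C3, the carboxylate carbon, which also bears a second oxygen and a methylene group joined to an amide nitrogen. In the fluorobenzyl bromide, C2 is a methylene carbon bonded to Br9 and to a benzene ring with fluorine at the opposite ring position. One bond forms, O7-C2, and one breaks, C2-Br9. In the product, O7 belongs to an ester group, and Br9 stands alone as bromide.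

How long are the two bonds at the saddle point? The optimised structure has 2.08 Å for O7-C2 and 2.45 Å for C2-Br9 at the saddle. For comparison, the computation finds C2-Br9 at 1.98 Å at the start of the path and O7-C2 measuring 1.46 Å at the path's product end.

GFN2-xTB gave charges and Wiberg bond orders. How far has each bond changed? The transition state holds O7-C2 with a bond order of 0.28 at the saddle and C2-Br9 with a bond order of 0.50. What of C3-O7, the bond from O7 to the carboxylate carbon? This structure has C3-O7 with a bond order of 1.41.

What angle do the three reacting atoms make? The saddle point shows an angle O7-C2-Br9 of 166° at the saddle point.

Which way has charge moved between the partners? The substrate has given up charge at the saddle point, and the fluorobenzyl bromide has taken up charge at the saddle point.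

How high is the barrier? Both energies and geometries were taken from the neural network potential OrbMol v2. For the energy that remains: barriers start from the complex of the two partners, in gas-phase electronic energy, unless noted. For this step the computation returns a barrier that comes to 12.6 kcal/mol. The path started from one starting conformer. The potential aims to copy ωB97M-V in def2-TZVPD.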